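`N[O:9][C:6](=O)[CH2:4][CH:8]=O`

Start with the drawing: the carbonyl carbon C6 carries an aminooxy group through O9, and one methylene, C4, separates it from the aldehyde carbon C8: `N[O:9][C:6](=O)[CH2:4][CH:8]=O>>O=[C:6]=[CH2:4].N[O:9][CH:8]=O`. A carbon-oxygen bond forms, a carbon-carbon bond breaks, a carbon-oxygen bond breaks and a carbon-carbon single bond becomes a double bond: this pattern the step shares with the other members of its class, steps that start from one molecule, all from two public data sets, all recomputed alike. Of a structure only the changing bonds, and which of them have an atom in common, decide on membership; 10 non-hydrogen atoms is the largest member's size. The reactant is a small open chain with three carbons in a row. C6 is the carbonyl carbon of an ester whose alcohol part is hydroxylamine, joined through O9, and the nitrogen on O9 carries two hydrogens. C4 is a plain methylene with two hydrogens, flanked by the two carbonyl carbons. C8 is the aldehyde end, with its own hydrogen and its doubly bonded oxygen. C6-O9 breaks and C8-O9 forms, carrying O9 across from C6 to C8; C4-C8 breaks and C4-C6 rises to a double bond. At the saddle point C4, C6, O9 and C8 form a ring of four atoms. One molecule gives two. One product is ketene, with C6 now bearing a double bond to C4 beside its carbonyl oxygen. The other is a formate ester of hydroxylamine, where C8 now bears O9 in place of C4. The geometries come from B3LYP-D3(BJ)/def2-SVP; the barriers, electronic energies in the gas phase, count from the minimum at the reactant end of the path. From B3LYP/def2-SVP to B3LYP-D3(BJ)/def2-SVP this step's barrier goes from 58.5 kcal/mol to 57.3 kcal/mol: by -1.2 kcal/mol. Among the 343 steps of its class computed alike the median move is -0.1 kcal/mol; between -0.8 kcal/mol and +0.4 kcal/mol lie eight of ten: this step lies under the lower end of that span. In the median the class hardly moves, by -0.1 kcal/mol: what matters is the allowance; take the barrier at B3LYP/def2-SVP of a next step computed alike and add the median of its class; the barrier at B3LYP-D3(BJ)/def2-SVP should lie within 0.7 kcal/mol of that: it held in eight of ten or more of these steps. This step's own barriers, 58.5 kcal/mol at B3LYP/def2-SVP and 57.3 kcal/mol at B3LYP-D3(BJ)/def2-SVP, differ by 1.2 kcal/mol; the class's median added gives a sum of 58.4 kcal/mol, 1.1 kcal/mol away: outside the allowance. This step is itself among the 343 steps counted.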